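`Fc1ccccc1[C:9]#[N+:5][O-:1].COC[C:4]#[CH:3]`

Look at the two partners as drawn, and begin with what sits on the reacting atoms. In the nitrile oxide, C9 carries a benzene ring with a fluorine on the ring carbon next to the point of attachment. C9 is triply bonded to N5, and N5 is bonded to O1, with the formal positive charge on N5 and the formal negative charge on O1. In the alkyne, C3 is the terminal carbon and holds a hydrogen, while C4 carries a methoxymethyl group. Here is the step: `Fc1ccccc1[C:9]#[N+:5][O-:1].COC[C:4]#[CH:3]>>COC[c:4]1[o:1][n:5][c:9](-c2ccccc2F)[cH:3]1`.

The step drawn here, read from left to right, is a 1,3-dipolar cycloaddition of a nitrile oxide to an alkyne.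

What must happen to the bonds? C9-C3 forms and O1-C4 forms, so a new ring closes, and in the product that ring has five atoms: O1, N5, C9, C3 and C4. At the saddle point, the reacting atoms form a ring of five atoms.

Where do the structures come from? The saddle point and the minima on both sides were optimised at B3LYP-D3(BJ)/def2-SVP, and every other level you meet here is a single point on those geometries. So you have two open questions. How high is the barrier at the level of the geometry? And what do the other levels give on the same structures?

One convention for all that comes: unless something else is named, an energy here is an electronic energy at B3LYP-D3(BJ)/def2-SVP in the gas phase, and a barrier is counted from the separated molecules.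

The calculation gives the step a 9.1 kcal/mol barrier in electronic energy above the separated molecules at B3LYP-D3(BJ)/def2-SVP in the gas phase. Now keep the functional and change the basis set: the same structures carry an 11.4 kcal/mol barrier in electronic energy above the separated molecules at B3LYP-D3(BJ)/def2-TZVP//B3LYP-D3(BJ)/def2-SVP in the gas phase. Next, keep the basis set of the geometry's level and take a different functional: here you find a 12.9 kcal/mol barrier in electronic energy above the separated molecules at ωB97X-D/def2-SVP//B3LYP-D3(BJ)/def2-SVP in the gas phase.

What about the far end of the step? The calculation puts it at a -83.6 kcal/mol reaction energy in electronic energy between the separate, relaxed molecules of the two sides at B3LYP-D3(BJ)/def2-SVP in the gas phase. With the basis set changed, you read a -76.8 kcal/mol reaction energy in electronic energy between the separate, relaxed molecules of the two sides at B3LYP-D3(BJ)/def2-TZVP//B3LYP-D3(BJ)/def2-SVP in the gas phase. With the functional changed, you read a -89.8 kcal/mol reaction energy in electronic energy between the separate, relaxed molecules of the two sides at ωB97X-D/def2-SVP//B3LYP-D3(BJ)/def2-SVP in the gas phase.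

Now back to the barriers: what separates each one from the geometry's own level? Take the basis set again. Going from B3LYP-D3(BJ)/def2-SVP to B3LYP-D3(BJ)/def2-TZVP//B3LYP-D3(BJ)/def2-SVP, in electronic energy in the gas phase, raises the barrier, counted from the separated molecules, by 2.3 kcal/mol. And the other functional? Going from B3LYP-D3(BJ)/def2-SVP to ωB97X-D/def2-SVP//B3LYP-D3(BJ)/def2-SVP, in electronic energy in the gas phase, raises the barrier, counted from the separated molecules, by 3.8 kcal/mol.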